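`N=[C:1]=[NH:9].[O:5]=[CH:3][OH:7]`

What has to happen to N9-H7, C1-O5 and O7-H7 in `N=[C:1]=[NH:9].[O:5]=[CH:3][OH:7]>>N=[C:1]([NH2:9])[O:5][CH:3]=[O:7]`?

The step drawn here, read from left to right, is an addition of a carboxylic acid to a carbodiimide over a ring of six, giving the O-acylisourea.

Let us take it bond by bond. N9-H7 and C1-O5 are the new bonds on the product side, and O7-H7 is gone: H7 passes from O7 to N9. The left side holds two molecules. One is the parent carbodiimide, with C1 between two nitrogens, each bearing one hydrogen, and with no hydrogen on C1. The other is formic acid, where C3 bears one hydrogen, O5 as its carbonyl oxygen and O7 as its hydroxyl oxygen, with H7 on O7. The right side holds one molecule, in which C1 carries three heteroatoms: an imine nitrogen, N9 as an amino nitrogen with two hydrogens, and O5. N9-C1 drops to a single bond, O5-C3 drops to a single bond, and C3-O7 rises to a double bond. C3 is now a formyl carbon on O5.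

The energies are electronic, in the gas phase; one set of geometries, optimised at B3LYP-D3(BJ)/def2-SVP, serves both levels; by reaction energy is meant the difference between the separate, relaxed molecules of the two sides. For this step the calculation gives a reaction energy of -19.8 kcal/mol at B3LYP-D3(BJ)/def2-SVP and of -16.6 kcal/mol at ωB97M-V/def2-TZVP: the reaction energy shifts by +3.2 kcal/mol. For this class (49 counted steps), the shift has a median of +2.3 kcal/mol, eight of ten from +2.0 kcal/mol to +3.1 kcal/mol; among those counted, this step lies over that span. On a further step of the class, add 2.3 kcal/mol to its reaction energy at B3LYP-D3(BJ)/def2-SVP to estimate the one at ωB97M-V/def2-TZVP, with a margin of 0.8 kcal/mol (how far that span reaches from its median); that margin is on the change of level alone. Applied to this step, the rule turns -19.8 kcal/mol into -17.5 kcal/mol (plus 2.3 kcal/mol), where ωB97M-V/def2-TZVP gives -16.6 kcal/mol; the difference, 0.9 kcal/mol, is outside the margin.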